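`C[C:9]1(C)[C:5](=O)[O:6][C@@H:1]1c1ccncc1>>C[C:9](C)=[CH:1]c1ccncc1.O=[C:5]=[O:6]`

`C[C:9]1(C)[C:5](=O)[O:6][C@H:1]1c1ccc(Br)cc1>>C[C:9](C)=[CH:1]c1ccc(Br)cc1.O=[C:5]=[O:6]`

Read from left to right, both reactions drawn here are of one class: each is a loss of carbon dioxide from a beta-lactone ([2+2] cycloreversion to an alkene).

From one structure to the other a single group changes, the aromatic ring on C1. In the 4-pyridyl member this is a pyridine ring whose nitrogen stands opposite the carbon bonded to C1; in the 4-bromophenyl member it is a benzene ring with a bromine atom in that opposite position. The four-membered ring of each molecule runs through C1, O6, C5 and C9. C5 carries the carbonyl oxygen outside the ring, C9 carries two methyl groups, and C1 carries one hydrogen beside its aromatic ring. In both members two ring bonds break, C9-C5 and C1-O6. The C9-C1 bond rises to a double bond, and O6-C5 rises to a double bond. The changed group sits directly on C1, an atom that loses its bond to O6. The products are carbon dioxide, built from C5, O6 and the carbonyl oxygen, and an alkene that holds C9 with its two methyl groups and C1 with its aromatic ring.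

For either member a barrier is the height above the reactant at its lowest located minimum; one set of geometries, from B3LYP-D3(BJ)/def2-SVP, serves both levels; which barrier is the lower is said only for gaps over 1.0 kcal/mol; the kind of energy and the medium stay the same throughout: electronic energy, in the gas phase.

At B3LYP-D3(BJ)/def2-SVP, the 4-pyridyl member has a barrier of 39.3 kcal/mol and the 4-bromophenyl member one of 37.0 kcal/mol: the two lie 2.3 kcal/mol apart, and the 4-bromophenyl member has the lower barrier.

The 4-pyridyl member's barrier stands at 45.7 kcal/mol and the 4-bromophenyl member's at 44.1 kcal/mol at ωB97M-V/def2-TZVP: the two lie 1.6 kcal/mol apart, and the 4-bromophenyl member has the lower barrier.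

Set against B3LYP-D3(BJ)/def2-SVP, ωB97M-V/def2-TZVP moves the 4-pyridyl member's barrier by +6.4 kcal/mol and the 4-bromophenyl member's by +7.1 kcal/mol; the gap, the 4-bromophenyl member's barrier less the 4-pyridyl member's, goes from -2.3 kcal/mol to -1.6 kcal/mol: a move of 0.7 kcal/mol.

Over 196 counted pairs, made of 106 reactions of this class, a gap moves by 0.8 kcal/mol in the median where a barrier moves by 6.1 kcal/mol (sizes alone), and by 2.0 kcal/mol or less in eight pairs of ten; counted over the 151 pairs whose gap is called at B3LYP-D3(BJ)/def2-SVP: the same order at ωB97M-V/def2-TZVP in 119, the other order in 4, too close to call in 28; the count takes in this pair too.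

With a further pair of the class in view, carry the gap over from B3LYP-D3(BJ)/def2-SVP to ωB97M-V/def2-TZVP unchanged and allow 2.0 kcal/mol, which covers eight cases of ten; a barrier by itself moves by 6.1 kcal/mol in the median, at least twice as far as a gap (0.8 kcal/mol); what is counted is what the change of level does to a pair's gap, not the error of either level.

Here the gap moves by 0.7 kcal/mol, which is within the allowance of 2.0 kcal/mol; and the order stands: the lower barrier is the 4-bromophenyl member's at B3LYP-D3(BJ)/def2-SVP and at ωB97M-V/def2-TZVP.

How often such an estimate holds was counted on some computed cases of the class; for further cases it may hold less often.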